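`C[S@@:5]([CH2:3][CH3:8])=[N:4]C(=O)c1ccc(C(F)(F)F)cc1`

Sulfur S5 and nitrogen N4 are the reacting pair in this drawing, with an ethyl group on the sulfur and an acyl group on the nitrogen: `C[S@@:5]([CH2:3][CH3:8])=[N:4]C(=O)c1ccc(C(F)(F)F)cc1>>[CH2:8]=[CH2:3].C[S:5][NH:4]C(=O)c1ccc(C(F)(F)F)cc1`. The step drawn here, read from left to right, is a syn elimination of a sulfilimine over five centres, the nitrogen taking the beta hydrogen, giving an alkene and a sulfenamide.

The reactant, `[CH3:8][CH2:3][S@:5](C)=[N:4]C(=O)c1ccc(C(F)(F)F)cc1`, has three groups on S5: a methyl group, the ethyl group made up of C3 and C8, and N4, joined to the sulfur by a double bond. S5 has a defined configuration as drawn. C3 is the methylene end of the ethyl group, bonded to S5, and C8 is its methyl end, which carries H8 and two further hydrogens. N4 has no hydrogen in the reactant; its other bond goes to the carbonyl carbon of a benzoyl group. The benzene ring of that group has a trifluoromethyl group para to the carbonyl. The atoms run N4, S5, C3, C8, H8 along one chain, and the two ends of that chain are the atoms that join. H8-N4 forms. H8-C8 breaks, and C3-S5 breaks. C8-C3 rises to a double bond. C3 and C8 now make up ethene, `[CH2:8]=[CH2:3]`. In the other product, `C[S:5][NH:4]C(=O)c1ccc(C(F)(F)F)cc1`, S5 bears the methyl group and a single bond to N4, and N4 bears the former H8 and the carbonyl carbon.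

Harmonic frequencies, geometries and energies all come from B3LYP-D3(BJ)/def2-SVP, gas phase; both barriers are heights above the reactant at its lowest located minimum; throughout this class one molecule passes through the saddle point. The energy that vibrations keep at absolute zero, the zero-point energy, differs between starting point and saddle point: that difference is added to the electronic barrier. The electronic barrier of this step, 27.5 kcal/mol, becomes 23.5 kcal/mol with zero-point energy: the correction amounts to -4.0 kcal/mol. The class is counted over 95 steps: their median correction is -3.7 kcal/mol, and four in five of them fall between -3.9 kcal/mol and -3.5 kcal/mol; the step told here lies under that range. Once 3.7 kcal/mol was taken off, the electronic barrier came within the margin, 0.2 kcal/mol, of the barrier with zero-point energy in at least four of five counted steps; estimate a further step likewise. Applied here the rule yields 23.8 kcal/mol, the calculation 23.5 kcal/mol; that leaves 0.3 kcal/mol, which is outside the margin. With the geometries unchanged, a better level, ωB97M-V/def2-TZVP, gives this step an electronic barrier of 37.2 kcal/mol.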